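Let us look at what is drawn before we ask for any energy. The reactant `FC(F)(F)O[CH:6]1[CH:8]=[CH:5][CH:7]=[CH:9]1` is a five-membered carbon ring. One ring carbon, C6, is saturated and bears two things: the hydrogen H6 and the oxygen of the trifluoromethoxy group. On either side of C6 sit C8 and C9, and these, with C5 and C7, make up the diene. In the product `FC(F)(F)O[C:6]1=[CH:8][CH:5]=[CH:7][CH2:9]1` the hydrogen stands on C9. H6-C6 breaks and H6-C9 forms. C6-C8 rises to a double bond, and C8-C5 drops to a single bond. C5-C7 rises to a double bond, and C7-C9 drops to a single bond. The bond from C6 to oxygen stays as it is on both sides.

How high is the climb? The forecaster reasoned that the ring already keeps the two ends of the migration close. It thought that the oxygen substituent would make the hydrogen easier to transfer, but that it would also destabilise the positive character growing on C6. The two effects were expected to cancel, so the barrier should lie near that of the unsubstituted ring. For the reaction energy the forecaster argued that the oxygen lone pair could conjugate with the diene once C6 is vinylic. It expected the trifluoromethyl group to damp this, and it expected the product to lie below the reactant all the same.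

Now we need a convention: energies are given in electronic energy at ωB97M-V/def2-TZVP//B3LYP-D3(BJ)/def2-SVP in the gas phase, unless something else is named, and a barrier is counted from the reactant at its lowest located minimum. For the saddle point of the hydrogen shift we get a barrier in electronic energy above the reactant at its lowest located minimum at ωB97M-V/def2-TZVP//B3LYP-D3(BJ)/def2-SVP in the gas phase that comes to 26.7 kcal/mol. The blind forecast of 26.0 kcal/mol for the barrier in electronic energy above the reactant at its lowest located minimum at ωB97M-V/def2-TZVP//B3LYP-D3(BJ)/def2-SVP in the gas phase was 0.7 kcal/mol too low, which counts as a hit. On the balance between the two isomers, the blind forecast of -3.0 kcal/mol for the reaction energy in electronic energy between the separate, relaxed molecules of the two sides at ωB97M-V/def2-TZVP//B3LYP-D3(BJ)/def2-SVP in the gas phase was 1.7 kcal/mol too high, which counts as a hit.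

That same saddle point can be quoted in other kinds of energy, and we walk through them in turn. With the vibrational ground level counted in, going from electronic energy to electronic energy with zero-point energy at B3LYP-D3(BJ)/def2-SVP in the gas phase lowers the barrier, counted from the reactant at its lowest located minimum, by 2.4 kcal/mol. The enthalpy of activation is the difference in enthalpy between the saddle point and the reactant, thermal contributions included. For that step, going from electronic energy to enthalpy at B3LYP-D3(BJ)/def2-SVP in the gas phase lowers the barrier, counted from the reactant at its lowest located minimum, by 2.6 kcal/mol. Next on the board, going from electronic energy to free energy (harmonic, 1 atm) at B3LYP-D3(BJ)/def2-SVP in the gas phase lowers the barrier, counted from the reactant at its lowest located minimum, by 2.1 kcal/mol. What we write down at the end of this walk is a barrier in free energy (harmonic, 1 atm) above the reactant at its lowest located minimum at ωB97M-V/def2-TZVP//B3LYP-D3(BJ)/def2-SVP in the gas phase that comes to 24.6 kcal/mol. Treating the low modes differently leaves us with a barrier in free energy (low modes after Grimme, 1 atm) above the reactant at its lowest located minimum at ωB97M-V/def2-TZVP//B3LYP-D3(BJ)/def2-SVP in the gas phase that comes to 24.6 kcal/mol. Changing the standard state as well, we write a barrier in free energy (low modes after Grimme, 1 M) above the reactant at its lowest located minimum at ωB97M-V/def2-TZVP//B3LYP-D3(BJ)/def2-SVP in the gas phase that comes to 24.6 kcal/mol.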